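How high is the climb when a carbon-carbon triple bond pulls dinitrogen out of a six-membered ring?

The step as drawn is `OC[c:9]1nc[cH:5][n:2][n:8]1.Clc1ccc(C[C:3]#[CH:6])cc1>>OC[c:9]1nc[cH:5][cH:6][c:3]1Cc1ccc(Cl)cc1.[N:2]#[N:8]`. The step drawn here, read from left to right, is a Diels-Alder reaction of a triazine or pyridazine with an alkyne in which dinitrogen leaves in the same kinetic step. From the saddle point the path followed at this level leads down to the aromatic ring and dinitrogen; at the bicyclic adduct's geometry, far below the saddle point, it crosses a nearly flat shelf, falling only a little, without stopping at a minimum: on this path cycloaddition and loss of dinitrogen are one step.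

Partner A is `OC[c:9]1nc[cH:5][n:2][n:8]1`, which bears N2, C5, N8 and C9, and partner B is `[CH:6]#[C:3]Cc1ccc(Cl)cc1`, which bears C3 and C6. Partner A is a six-membered ring with three nitrogen atoms, in which N8 and N2 are neighbours. C9 stands next to N8 and bears the hydroxymethyl group; C5 stands next to N2 and bears a hydrogen. In partner B, C3 bears the methylene group that links it to the chlorophenyl ring, and C6 bears a hydrogen. Two bonds form, C9-C3 and C5-C6, and two break, C9-N8 and N2-C5. N8 and N2 leave as dinitrogen. One new bond joins two carbons that each carry a carbon substituent, the other two carbons that each carry a hydrogen. Does that difference show at the saddle point?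

The saddle point, with a single imaginary frequency of 515i cm-1, has C9-C3 at 2.32 Å and C5-C6 at 2.05 Å and C9-N8 at 1.38 Å and N2-C5 at 1.38 Å at the transition state. In partner A the two ring bonds that must break start from C9-N8 measuring 1.34 Å at the reactant end of the path and N2-C5 measuring 1.33 Å. Which bonds carry the motion across the saddle? C5-C6 makes up 59% of the stretching of the four forming and breaking bonds in the imaginary mode, and C9-C3 makes up 38% of the stretching of the four forming and breaking bonds in the imaginary mode. For the ring bonds, C9-N8 makes up 1% of the stretching of the four forming and breaking bonds in the imaginary mode, and N2-C5 makes up 2% of the stretching of the four forming and breaking bonds in the imaginary mode.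

Bond orders are Wiberg bond orders in the IAO basis and charges are IAO charges, at B3LYP-D3(BJ)/def2-SVP. How far has each bond come at this point? Of the bonds that form, C5-C6 stands at 29% of its change in bond order at the transition state, and C9-C3 stands at 21% of its change in bond order. Of those that break, C9-N8 stands at 14% of its change in bond order, and N2-C5 stands at 18% of its change in bond order. Across the step, the four forming and breaking bonds have made 20% of their change in bond order on average, and the saddle point is early.

In what sequence do they change? Along the path C5-C6 changes before N2-C5, and along the path C9-C3 changes before C9-N8. Along the path N2-C5 and C9-N8 change together, and the path runs in two stages through a single transition state, with no minimum between them.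

Which partner gives electrons? The gap from the HOMO of partner B to the LUMO of partner A at B3LYP-D3(BJ)/def2-SVP, 4.1 eV, is smaller than the gap from the HOMO of partner A to the LUMO of partner B at B3LYP-D3(BJ)/def2-SVP, 6.2 eV. Partner B has given up 0.06 e of charge at the transition state, and partner A has taken up 0.06 e of charge at the transition state.

Now for the energies. Energies are given in free energy (harmonic, 1 atm) at ωB97X-D/def2-TZVP//B3LYP-D3(BJ)/def2-SVP in the gas phase and a barrier is counted from the complex of the two partners, unless something else is named. What does it cost to bend each partner into shape? The electronic distortion energy of partner B at B3LYP-D3(BJ)/def2-SVP in the gas phase, 14.4 kcal/mol, is smaller than that of partner A, 22.4 kcal/mol. Between the two bent partners the calculation finds an electronic interaction energy of -21.2 kcal/mol between the two distorted partners at the transition state at B3LYP-D3(BJ)/def2-SVP in the gas phase.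

How high, then, is the climb? The computed step has a barrier of 34.8 kcal/mol above the complex of the two partners, in free energy (harmonic, 1 atm) at ωB97X-D/def2-TZVP//B3LYP-D3(BJ)/def2-SVP in the gas phase. What does a surrounding medium do to it? The barrier, counted from the separated molecules, rises by 3.4 kcal/mol on the way from the gas phase into the SMD (solvation model based on density) continuum model of acetonitrile, at B3LYP-D3(BJ)/def2-SVP, in electronic energy.

And where does the step end? It comes to rest with a reaction energy that comes to -92.4 kcal/mol between the minima at the two ends of the path, in free energy (harmonic, 1 atm) at ωB97X-D/def2-TZVP//B3LYP-D3(BJ)/def2-SVP in the gas phase.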